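Before any energy, what does the drawing itself establish about the reacting atoms? `CC(C)(C)[c:4]1[n:5][n:3][cH:8][n:9][n:11]1.CO[C:6]#[CH:10]>>CO[C:6]1=[CH:10][C@:4]2(C(C)(C)C)[N:5]=[N:3][C@H:8]1[N:9]=[N:11]2` In the six-membered ring of `CC(C)(C)[c:4]1[n:5][n:3][cH:8][n:9][n:11]1`, C4 carries the tert-butyl group and C8 a hydrogen, and these two carbons stand opposite each other, with two nitrogen atoms between them on either side. In `[CH:10]#[C:6]OC`, C6 carries the methoxy group and C10 a hydrogen. Two bonds form: C4-C10 joins the carbon with the tert-butyl group to the hydrogen-bearing alkyne carbon, and C8-C6 joins the ring's hydrogen-bearing carbon to the carbon with the methoxy group. In the drawn product, three two-atom bridges connect C4 and C8. N5-N3 and N11-N9 rise to double bonds, while C4-N5, C4-N11, N9-C8 and N3-C8 drop to single bonds and C6-C10 drops from a triple to a double bond.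

As drawn, from left to right, this step is a Diels-Alder reaction of an azine with an alkyne.

A sceptic still has to ask how high the saddle point stands, and how much that number depends on the level of theory. The saddle point and the minima on both sides were optimised at B3LYP-D3(BJ)/def2-SVP, and each other level is a single point on those structures. Unless the sentence names something else, read every energy as electronic energy at B3LYP-D3(BJ)/def2-SVP in the gas phase and every barrier as measured from the separated molecules.

What does the first single-point level do to the barrier? In the calculation, in electronic energy in the gas phase, the change from B3LYP-D3(BJ)/def2-SVP to M06-2X/6-31G(d)//B3LYP-D3(BJ)/def2-SVP moves the barrier, counted from the separated molecules, by 0.8 kcal/mol: the two values count as about the same. What of the second, with its other basis set? In electronic energy in the gas phase, the change from B3LYP-D3(BJ)/def2-SVP to M06-2X/def2-TZVP//B3LYP-D3(BJ)/def2-SVP raises the barrier, counted from the separated molecules, by 5.0 kcal/mol. And the third, with another functional on that basis set? In electronic energy in the gas phase, the change from B3LYP-D3(BJ)/def2-SVP to ωB97X-D/def2-TZVP//B3LYP-D3(BJ)/def2-SVP raises the barrier, counted from the separated molecules, by 7.0 kcal/mol.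

With the shifts told, what are the barriers themselves, in the same order of levels? Level after level on the same structures (the saddle point and the minima on both sides, from B3LYP-D3(BJ)/def2-SVP), the barrier in electronic energy above the separated molecules in the gas phase reads 13.1 kcal/mol at B3LYP-D3(BJ)/def2-SVP, 13.9 kcal/mol at M06-2X/6-31G(d), 18.1 kcal/mol at M06-2X/def2-TZVP and 20.1 kcal/mol at ωB97X-D/def2-TZVP.

What separates the two ends of the step? At the geometry's own level, the calculation arrives at a reaction energy of -48.7 kcal/mol between the separate, relaxed molecules of the two sides, in electronic energy at B3LYP-D3(BJ)/def2-SVP in the gas phase. The first single point has a reaction energy of -52.6 kcal/mol between the separate, relaxed molecules of the two sides, in electronic energy at M06-2X/6-31G(d)//B3LYP-D3(BJ)/def2-SVP in the gas phase. Next comes a reaction energy of -45.9 kcal/mol between the separate, relaxed molecules of the two sides, in electronic energy at M06-2X/def2-TZVP//B3LYP-D3(BJ)/def2-SVP in the gas phase. The third single point closes the series with a reaction energy of -47.0 kcal/mol between the separate, relaxed molecules of the two sides, in electronic energy at ωB97X-D/def2-TZVP//B3LYP-D3(BJ)/def2-SVP in the gas phase.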